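In `FC(F)(F)c1ccc(/[CH:1]=[CH:8]/[O:9][CH2:5][C:6]#[CH:3])cc1>>FC(F)(F)c1ccc([C@@H:1]([CH:3]=[C:6]=[CH2:5])[CH:8]=[O:9])cc1`, the bond to be made is C1-C3 and the bond to be broken is O9-C5. The step drawn here, read from left to right, is a propargyl Claisen-type [3,3]-sigmatropic rearrangement to an allene. The reactant is an ether in which O9 links two carbon chains. On one side of the oxygen stands C8, which carries one hydrogen and is double-bonded to C1, with O9 and the aryl ring drawn trans across that double bond. C1 carries one hydrogen and a benzene ring, and that ring bears a trifluoromethyl group para to C1. On the other side of the oxygen stands the methylene carbon C5, joined to C6, and C6 is triple-bonded to C3, an alkyne carbon with one hydrogen. The atoms C1, C8, O9, C5, C6 and C3 make up a chain of six atoms, and the new bond joins its two ends. The product is an aldehyde that carries an allene. C8 is the aldehyde carbon: C8-O9 rises to a double bond and C1-C8 drops to a single bond. C1 is a stereocentre, drawn as one enantiomer, and bears a hydrogen, the aryl ring, the aldehyde carbon C8 and the allene carbon C3. In the allene, C5-C6 rises to a double bond, and C6-C3 is drawn triple in the reactant and double in the product. C6 is the central allene carbon and C5 the methylene end. Electronic energies in the gas phase are used throughout; only the level of the energy changes: the geometries are those of B3LYP-D3(BJ)/def2-SVP; each reaction energy is taken between the reactant and the product, each at its lowest located minimum. The reaction energy of this step is -16.5 kcal/mol at B3LYP/def2-SVP, -19.0 kcal/mol at B3LYP-D3(BJ)/def2-SVP; that is a shift of -2.5 kcal/mol. Among the 197 steps counted for this class, the shift has its median at -1.7 kcal/mol; -3.2 kcal/mol to -0.1 kcal/mol holds eight of ten; this step, one of those counted, lies inside that span. For a further step of this class, take 1.7 kcal/mol off the value at B3LYP/def2-SVP, and the result estimates its reaction energy at B3LYP-D3(BJ)/def2-SVP, with a margin of 1.6 kcal/mol (how far the span above reaches from its median); the margin is on the shift between the two levels alone, not on how accurate either level is. Worked on this step, -16.5 kcal/mol less 1.7 kcal/mol makes -18.2 kcal/mol; at B3LYP-D3(BJ)/def2-SVP the calculation gives -19.0 kcal/mol, 0.8 kcal/mol away, inside the margin.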